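`CC[C:5]#[N+:3][O-:9].COC[C:6]#[CH:8]>>CC[c:5]1[n:3][o:9][cH:8][c:6]1COC`

`FC(F)(F)[C:5]#[N+:3][O-:9].COC[C:6]#[CH:8]>>COC[c:6]1[c:5](C(F)(F)F)[n:3][o:9][cH:8]1`

Read from left to right, both reactions drawn here are of one class: each is a 1,3-dipolar cycloaddition of a nitrile oxide to an alkyne.

Both reactions share their alkyne, a terminal one in which C8 carries a hydrogen and C6 carries a methoxymethyl group. Both also share the reacting chain of the nitrile oxide, C5, N3 and O9, drawn with a formal positive charge on N3 and a formal negative charge on O9. In the ethyl member and the trifluoromethyl member alike, two bonds form: C5-C6 and O9-C8. No bond breaks as drawn. C5-N3 and C6-C8, triple bonds in the reactants, stand as ring bonds in the products. The one change lies in the nitrile oxide: the ethyl member has an ethyl group on C5, and the trifluoromethyl member has a trifluoromethyl group on that atom. The varied group thus sits directly on an atom that gains a bond. Each product is an isoxazole, an uncharged ring of five atoms: O9, N3, C5, C6 and C8. In this ring C8 keeps its hydrogen, C6 keeps the methoxymethyl group, and the neighbouring C5 keeps the varied group.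

Both members' barriers are counted from the separated molecules; the kind of energy and the medium stay the same throughout: electronic energy, in the gas phase; at 1.0 kcal/mol or less a gap counts as too close to call; one set of geometries, from B3LYP-D3(BJ)/def2-SVP, serves both levels.

For the ethyl member the barrier at B3LYP-D3(BJ)/def2-SVP is 8.4 kcal/mol, for the trifluoromethyl member it is 7.7 kcal/mol: 0.7 kcal/mol apart, and so too close to call.

The ethyl member's barrier stands at 12.2 kcal/mol and the trifluoromethyl member's at 10.8 kcal/mol at B3LYP-D3(BJ)/def2-TZVP, a gap of 1.4 kcal/mol with the trifluoromethyl member as the lower.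

With the change of level the ethyl member's barrier moves by +3.8 kcal/mol and the trifluoromethyl member's by +3.1 kcal/mol; the gap between the two, counted as the trifluoromethyl member's barrier less the ethyl member's, changes from -0.7 kcal/mol to -1.4 kcal/mol, by 0.7 kcal/mol.

Among 244 counted pairs that 171 reactions of the class form, the median size of a barrier's move is 2.5 kcal/mol, that of a gap's move 0.3 kcal/mol; 0.8 kcal/mol or less is the move of eight gaps in ten; the order that is called at B3LYP-D3(BJ)/def2-SVP, in 130 pairs, stands at B3LYP-D3(BJ)/def2-TZVP in 112, is turned round in none and is too close to call in 18; this pair is among those counted.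

Where a further pair of the class comes in, the gap at B3LYP-D3(BJ)/def2-TZVP is usually found within 0.8 kcal/mol of the gap at B3LYP-D3(BJ)/def2-SVP; against a gap's 0.3 kcal/mol, a barrier's own median move is 2.5 kcal/mol: twice as much or more; these numbers leave aside how near either level comes to the truth.

With 0.7 kcal/mol, the move of this pair's gap lies within the allowance of 0.8 kcal/mol; the order of the two is too close to call at B3LYP-D3(BJ)/def2-SVP and called at B3LYP-D3(BJ)/def2-TZVP, with the trifluoromethyl member the lower.

How often such an estimate holds was counted on some computed cases of the class; for further cases it may hold less often.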